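`Clc1ccc([C@@:9]23[CH:6]=[CH:10][C@@H:11]([CH:3]=[CH:5]2)[CH2:7][CH2:8]3)cc1>>Clc1ccc(-[c:9]2[cH:6][cH:10][cH:11][cH:3][cH:5]2)cc1.[CH2:7]=[CH2:8]`

`c1coc([C@@:9]23[CH:6]=[CH:10][C@@H:11]([CH:3]=[CH:5]2)[CH2:7][CH2:8]3)c1>>c1coc(-[c:9]2[cH:6][cH:10][cH:11][cH:3][cH:5]2)c1.[CH2:7]=[CH2:8]`

As drawn, from left to right, either reaction is a retro-Diels-Alder loss of an alkene from a bicyclooctadiene to an arene.

Same in both: the bicyclic core. Its two bridgehead carbons are C9 and C11, and three two-carbon bridges run between them: C6=C10, C5=C3 and C8-C7. The first two bridges are alkenes, the third is saturated. C9 is quaternary and has no hydrogen, while C11 carries one hydrogen.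

Also the same in both, the bond changes. Two bonds break, C9-C8 and C11-C7, and that cuts the saturated bridge away from both bridgeheads. No bond forms between atoms that were apart. C7-C8 rises to a double bond, which gives the ethene. In the six-membered ring C9, C6, C10, C11, C3, C5, the bonds C9-C6, C9-C5, C10-C11 and C11-C3 gain double-bond character. The two drawn double bonds, C6-C10 and C3-C5, end up as ring bonds of the new benzene ring.

The one change is the group on C9, so it sits directly on a reacting atom, one end of a breaking bond. In the 4-chlorophenyl member it is a benzene ring with chlorine opposite the point of attachment. In the 2-furyl member it is a five-membered ring with one oxygen, attached through the carbon next to that oxygen. The bond from C9 to this group is drawn intact on both sides.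

Products: ethene in both, plus a benzene ring carrying the 4-chlorophenyl group or the 2-furyl group.

The numbers compared are electronic energies at B3LYP-D3(BJ)/def2-SVP; either member's barrier starts from the reactant at its lowest located minimum; each structure is the one optimised in the gas phase, with the solvent model added by a single-point calculation; at 1.0 kcal/mol or less a gap counts as too close to call.

In the gas phase one finds a barrier of 26.4 kcal/mol for the 4-chlorophenyl member and of 24.7 kcal/mol for the 2-furyl member, a gap of 1.7 kcal/mol with the 2-furyl member as the lower.

The 4-chlorophenyl member comes to a barrier of 26.0 kcal/mol in a conductor-like polarizable continuum model of toluene, the 2-furyl member to one of 24.6 kcal/mol; between the two lies a gap of 1.4 kcal/mol, the 2-furyl member being the lower.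

From the gas phase to the conductor-like model of toluene the 4-chlorophenyl member's barrier moves by -0.4 kcal/mol and the 2-furyl member's by -0.1 kcal/mol; with its sign, as the 2-furyl member's barrier less the 4-chlorophenyl member's, the gap reads -1.7 kcal/mol and then -1.4 kcal/mol: a move of 0.3 kcal/mol.

For the 130 pairs counted in this class, which 110 reactions make up, a single barrier moves by a median of 0.3 kcal/mol, the gap of a pair by a median of 0.2 kcal/mol, signs left aside; eight of ten gaps stay within 0.5 kcal/mol; of the 61 pairs with a called gap in the gas phase the order is the same in the conductor-like model of toluene for 59, the other way round for none and too close to call for 2; this pair is one of those counted.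

If a further pair of this class is in question, what the gap is in the gas phase serves as the estimate in the conductor-like model of toluene, and eight of ten stay within 0.5 kcal/mol of that; a single barrier moves further, though by less than twice as much: 0.3 kcal/mol in the median against 0.2 kcal/mol; what is counted is what the change of medium does to a pair's gap, not the error of the continuum model.

Worked on this pair: a move of 0.3 kcal/mol, within the allowance of 0.5 kcal/mol; and the order stands: the lower barrier is the 2-furyl member's in the gas phase and in the conductor-like model of toluene.

How often such an estimate holds was counted on some computed cases of the class; for further cases it may hold less often.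

On the same geometries the more reliable ωB97M-V/def2-TZVP gives gas-phase barriers of 33.8 kcal/mol for the 4-chlorophenyl member and 32.6 kcal/mol for the 2-furyl member.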